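`[CH:1]#[CH:4].FC(F)O[BH:2]OC(F)F>>FC(F)O[B:2](OC(F)F)[CH:1]=[CH2:4]`

`[CH:1]#[CH:4].C1CC1O[BH:2]OC1CC1>>C1CC1O[B:2](OC1CC1)[CH:1]=[CH2:4]`

One class holds both reactions shown: taken from left to right as drawn, either one is a hydroboration of an alkyne by a free monomeric borane, boron and hydrogen adding to one side over four centres.

A single group separates the two structures: the substituent on the oxygen atoms of the borane, a difluoromethyl group in the difluoromethyl member and a cyclopropyl group in the cyclopropyl member. Each borane carries two copies of it. The difluoromethyl group is one carbon atom bearing two fluorine atoms and a hydrogen atom; the cyclopropyl group is a three-membered carbon ring, bonded to oxygen through one of its ring carbons. On the left-hand side of either member stand two separate molecules: acetylene, with a triple bond between C1 and C4, and the borane, in which B2 is bonded to H2 and to two oxygen atoms. On the right-hand side stands one molecule, in which a vinyl group made up of C1 and C4 is bonded to B2. C1-B2 and C4-H2 are new bonds on that side. B2-H2 is lost. C1-C4 is a double bond there. On both sides of each member the changed group is bonded to oxygen, and that oxygen to B2: the group stands one atom removed from B2, on no atom whose bonds change.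

The four numbers rest on the structures optimised in the gas phase; two reaction energies within 1.0 kcal/mol of each other are too close to call; otherwise the more negative one is named as the lower; only the medium changes; the reaction energies stay electronic and at B3LYP-D3(BJ)/def2-SVP; a reaction energy is, for both members, the difference between the separate, relaxed molecules of the two sides, left-hand side subtracted from right-hand side.

The difluoromethyl member has a reaction energy of -56.1 kcal/mol in the gas phase, the cyclopropyl member one of -53.9 kcal/mol, so that the difluoromethyl member lies 2.2 kcal/mol lower.

The difluoromethyl member's reaction energy in a conductor-like polarizable continuum model of toluene amounts to -54.5 kcal/mol, the cyclopropyl member's to -52.5 kcal/mol: the difluoromethyl member is lower in reaction energy by 2.0 kcal/mol.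

The cyclopropyl member's reaction energy less the difluoromethyl member's equals the energy of an exchange on paper, in which the cyclopropyl member's reaction runs forwards and the difluoromethyl member's backwards.

The difluoromethyl member's reaction energy shifts by +1.6 kcal/mol between the gas phase and the conductor-like model of toluene; the cyclopropyl member's shifts by +1.4 kcal/mol: the difference goes from +2.2 kcal/mol to +2.0 kcal/mol, a change of 0.2 kcal/mol.

Within the class (75 counted pairs from 50 reactions), a reaction energy shifts by 1.1 kcal/mol in the median, a difference by 0.2 kcal/mol (sizes only); eight in ten differences change by 0.2 kcal/mol at most; a lower member can be named in the gas phase in 50 pairs: in the conductor-like model of toluene the same member is lower in 49, the other in none, and the call is too close in 1; this pair is part of that count.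

Given a further pair from this class, estimate the difference in the conductor-like model of toluene by the one in the gas phase; eight times out of ten the two lie within 0.2 kcal/mol; the lower member stays the lower in 49 of 50 pairs that can be ranked; one reaction energy alone shifts by 1.1 kcal/mol in the median, at least double the 0.2 kcal/mol of a difference; what is measured is the change of medium, not the error of the continuum model.

For this pair the rule is off by 0.2 kcal/mol, a miss within the 0.2 kcal/mol that covers eight pairs in ten; in the gas phase as in the conductor-like model of toluene, the lower reaction energy belongs to the difluoromethyl member.

How often such an estimate holds was counted on some computed cases of the class; for further cases it may hold less often.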